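The forecaster had before it the two drawn molecules, the bonds that change, and the level and medium of the calculation; it saw no energy, no length and no bond order. The structures themselves say a good deal. Partner A is `[CH2:3]=[CH:9][C:1](=[CH2:8])[Si](C)(C)C`, which bears C1, C3, C8 and C9, and partner B is `N#C[C:6]#[C:7]C#N`, which bears C6 and C7. In partner A a trimethylsilyl group stands on C1, an inner carbon of a four-carbon chain whose ends are the methylene carbons C3 and C8. In partner B each of the two alkyne carbons bears a cyano group, and the molecule is symmetric as drawn. C3-C6 forms and C8-C7 forms. The product as drawn is a six-membered ring with two double bonds.

From this the forecaster reasoned toward a barrier. It reasoned that the two cyano groups would place the empty orbital of the alkyne low. The forecaster thought that the silyl group would push the filled level of the four-carbon chain up slightly. The pairing should therefore be a good one, and the forecaster expected a barrier below that of a plain pair of the same kind. For the lengths, the forecaster argued that a symmetric alkyne could bring no unevenness of its own, so that any difference between the two forming bonds would have to come from the other molecule. It thought that the silyl group would enlarge the orbital weight on C8, and it thought that the size of the same group would hamper the approach of C7. The forecaster judged the second effect to weigh somewhat more, so it expected the contact at C8 to be the longer of the two. On the position of the saddle point, the forecaster inferred that a small climb joined to a large release of energy should give a transition state still close in look to the starting molecules.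

The geometry comes before the energies. At the saddle point the reacting atoms form a ring of six atoms, and the vibrational analysis returns a single imaginary frequency of 367i cm-1. On the side away from the silyl group, the optimised structure has a C3-C6 distance of 2.38 Å at the transition state. The forecast of 2.22 Å for C3-C6 came out 0.16 Å too short. On the side next to C1, the same structure shows a C8-C7 distance of 2.29 Å. For this second contact, the forecast of 2.28 Å for C8-C7 came out 0.01 Å too short, which counts as a hit. The expectation that the contact at C8 would be the longer of the two, however, did not hold: it is the shorter.

How far the bonding has come is a separate question from the distances, and it needs a definition: by bond order is meant the Wiberg bond order in the IAO basis, by charge the IAO charge, at B3LYP-D3(BJ)/def2-SVP. In these terms the bond order of C3-C6 at the transition state, 0.24, and that of C8-C7, 0.27, are about the same. Within the chain of partner A the calculation finds a C3-C9 bond order of 1.61 at the transition state and a C1-C8 bond order of 1.56, with a C9-C1 bond order of 1.28. The alkyne bond of partner B keeps a C6-C7 bond order of 2.24. Expressed as progress, on average the two forming bonds stand at 25% of their change in bond order. As to where the saddle point lies along the path, the blind forecast that the transition state would be early holds: the transition state is early.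

The energies remain, and their convention has to be stated: what follows is electronic energy at B3LYP-D3(BJ)/def2-TZVP on geometries from B3LYP-D3(BJ)/def2-SVP in the gas phase wherever nothing else is named, with each barrier counted from the separated molecules. The orbital energies bear on the pairing of the two molecules: the gap from the HOMO of partner A to the LUMO of partner B at B3LYP-D3(BJ)/def2-SVP, 3.2 eV, is smaller than the gap from the HOMO of partner B to the LUMO of partner A at B3LYP-D3(BJ)/def2-SVP, 8.3 eV. A decomposition of the climb is also available: the 14.0 kcal/mol of electronic energy to distort partner A, the 13.5 kcal/mol of electronic energy to distort partner B and the electronic interaction energy of -19.0 kcal/mol between them add up to the barrier of 8.5 kcal/mol in electronic energy above the separated molecules at B3LYP-D3(BJ)/def2-SVP in the gas phase. The overall change is a reaction energy in electronic energy between the separate, relaxed molecules of the two sides at B3LYP-D3(BJ)/def2-TZVP//B3LYP-D3(BJ)/def2-SVP in the gas phase that comes to -64.5 kcal/mol. For the climb itself the reaction has a barrier of 10.0 kcal/mol in electronic energy above the separated molecules at B3LYP-D3(BJ)/def2-TZVP//B3LYP-D3(BJ)/def2-SVP in the gas phase. Concerning that height, the blind forecast of 11.0 kcal/mol for the barrier in electronic energy above the separated molecules at B3LYP-D3(BJ)/def2-TZVP//B3LYP-D3(BJ)/def2-SVP in the gas phase came out 1.0 kcal/mol too high, which counts as a hit. On the same geometries the more reliable ωB97M-V/def2-TZVP gives this step a barrier of 13.4 kcal/mol and a reaction energy of -73.6 kcal/mol.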